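How does this molecule change in this reaction, and how high is the barrier it has to cross?

Let us begin with the drawing: `CO[C@@H:4]1[C:2](=O)[CH:7]=[C:5]1c1cccnc1>>CO/[CH:4]=[C:5](\c1cccnc1)[CH:7]=[C:2]=O`. The left side is a four-membered ring that holds a carbonyl group and one carbon-carbon double bond. Take its atoms in turn. C4 carries a methoxy group and a hydrogen, and it is joined to the carbonyl carbon C2 and to C5. C2 holds the carbonyl oxygen and is also joined to C7. C7 carries a hydrogen and is double-bonded to C5. C5 carries a pyridine ring. So the methoxy group sits on the ring carbon next to the carbonyl group, and the pyridine ring sits on the alkene carbon that neighbours C4. C4 is also the one stereocentre drawn on the left.

On the right side, the four-membered ring is gone. The same four carbons form an open chain, running C4, C5, C7, C2. The methoxy group is still on C4, the pyridine ring is still on C5, and the oxygen is still on C2. C2 now has double bonds to both C7 and that oxygen.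

Set the two drawings side by side and the changes can be listed. C2-C4 breaks. C2-C7 rises to a double bond. C5-C4 rises to a double bond. C7-C5 drops to a single bond. The bonds to the methoxy group and to the pyridine ring stay off that list.

As drawn, from left to right, this step is an electrocyclic ring opening of a cyclobutenone to a vinylketene.

That leaves three questions for the calculation. How long is the breaking bond at points along the path? Where on the path does the transition state lie? And how high is the barrier?

Two conventions come in here. What follows is electronic energy at B3LYP-D3(BJ)/def2-SVP in the gas phase wherever nothing else is named, with each barrier counted from the minimum at the reactant end of the path. Also, by bond order is meant the Wiberg bond order in the IAO basis, by charge the IAO charge.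

The bond to watch is C2-C4, the link between the carbonyl carbon and the carbon with the methoxy group. On the path, 2% into the stretch of the path in which the bonds change, the electronic energy at B3LYP-D3(BJ)/def2-SVP in the gas phase stands at 6.8 kcal/mol above the minimum at the reactant end of the path; C2-C4 is 1.64 Å long (bond order 0.84).

Now move on along the path towards the top of the climb. Where does that top lie? The transition state comes at 59% of the stretch of the path in which the bonds change. Judged by how far the bond changes have come, the transition state is central.

And where does the breaking bond reach the midpoint of its change? C2-C4 is half changed at 56% of the stretch of the path in which the bonds change.

How high is the top? The calculation has a barrier in electronic energy above the minimum at the reactant end of the path at B3LYP-D3(BJ)/def2-SVP in the gas phase that comes to 21.7 kcal/mol, next to a barrier in electronic energy above the minimum at the reactant end of the path at ωB97M-V/def2-TZVP//B3LYP-D3(BJ)/def2-SVP in the gas phase that comes to 25.4 kcal/mol.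

Now go on beyond the top of the climb. The atoms to keep in view are again C2 and C4, the carbonyl carbon and the carbon with the methoxy group. There, 75% into the stretch of the path in which the bonds change, the electronic energy at B3LYP-D3(BJ)/def2-SVP in the gas phase stands at 17.7 kcal/mol above the minimum at the reactant end of the path; C2-C4 is 2.26 Å long (bond order 0.20).

The point at 75% of that stretch is not the path's end: its energy stands 19.0 kcal/mol above the minimum at the product end of the path. The step comes with a -1.3 kcal/mol reaction energy in electronic energy between the minima at the two ends of the path at B3LYP-D3(BJ)/def2-SVP in the gas phase.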